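What happens in `C[C:9](=[S:4])[O:3][c:2]1ccccc1-c1cc(F)cc(F)c1>>C[C:9]([S:4][c:2]1ccccc1-c1cc(F)cc(F)c1)=[O:3]`, and how high is the climb?

C2-S4 has to form and C2-O3 has to break. The step drawn here, read from left to right, is a 1,3 shift of an aryl group from oxygen to sulfur in O-aryl thiono compounds. C2 is the ring carbon that holds O3 in the reactant, and the ring carbon next to C2 carries a second benzene ring with two fluorine atoms. C9 bears a methyl group and is bonded to both O3 and S4 on each side of the arrow. As drawn, O3-C9 rises to a double bond and C9-S4 drops to a single bond.

So let us take the open questions one at a time. How long are the two bonds at C2 at the saddle point? The optimised structure has 2.30 Å for C2-S4 and 1.88 Å for C2-O3 at the transition state. The ends of the path have C2-O3 measuring 1.39 Å at the reactant end of the path and C2-S4 measuring 1.79 Å at the product end of the path.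

How far has each bond come? Here by bond order is meant the Wiberg bond order in the IAO basis, by charge the IAO charge, at B3LYP-D3(BJ)/def2-SVP. In the calculation, C2-S4 stands at 53% of its change in bond order at the transition state, and C2-O3 stands at 55% of its change in bond order. C2-O3 and C2-S4 are about equally far along at the transition state. This is a central transition state, and the path has a single stage.

What about the two bonds at C9? The saddle point has a bond order of 1.47 for O3-C9 at the transition state and a bond order of 1.40 for C9-S4.

Which of the two heteroatoms gives up electrons on the way there? For sulfur, the path has -0.13 e on S4 at the reactant end of the path and -0.02 e on S4 at the transition state. For oxygen, it has -0.29 e on O3 at the reactant end of the path and -0.36 e on O3 at the transition state.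

Now your second question, the height of the climb. Note that unless something else is named, an energy here is a free energy (harmonic, 1 M) at ωB97M-V/def2-TZVP on geometries from B3LYP-D3(BJ)/def2-SVP in the gas phase and a barrier is counted from the reactant at its lowest located minimum. The calculation arrives at a barrier of 42.4 kcal/mol in free energy (harmonic, 1 M) above the reactant at its lowest located minimum at ωB97M-V/def2-TZVP//B3LYP-D3(BJ)/def2-SVP in the gas phase.

And where does the step end? It closes with a reaction energy that comes to -12.3 kcal/mol in free energy (harmonic, 1 M) between the reactant and the product, each at its lowest located minimum at ωB97M-V/def2-TZVP//B3LYP-D3(BJ)/def2-SVP in the gas phase.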